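`C[C:1](=[O:9])[O:4][CH2:5][CH2:7]c1ccoc1`

The ester group sits on C5: the oxygen O4 links C5 to the acyl carbon C1, and C1 also carries a methyl group and the carbonyl oxygen O9. C5 is a methylene carbon bonded to C7. C7 carries H7, a second hydrogen and a furan ring, joined through a ring carbon that is not next to the ring oxygen. The step as drawn is `C[C:1](=[O:9])[O:4][CH2:5][CH2:7]c1ccoc1>>C[C:1]([OH:9])=[O:4].c1cc([CH:7]=[CH2:5])co1`.

As drawn, from left to right, this step is an ester pyrolysis (syn elimination of an acid from a carboxylic or carbonic ester).

Three bonds are drawn to change: H7-O9 forms, while H7-C7 and C5-O4 break. C7-C5 rises to a double bond. O4-C1 rises to a double bond as well, and C1-O9 drops to a single bond.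

The forecaster reasoned that O9 would take H7 from C7 while C5-O4 would break within one transition state. It concluded that the path would run in one stage. It expected H7-C7 to change before C5-O4 because the negative charge growing on the leaving acetate group would be stabilised and the positive charge at C5 would be modest. The forecaster judged that the transition state would be central. The forecaster argued that conjugation of the furan ring with the new C5-C7 double bond should lower the barrier below that of a simple alkyl acetate. It expected a moderate effect because the ring would stand on the carbon losing the hydrogen.

Energies come next, and with them a convention: barriers are counted from the minimum at the reactant end of the path; unless something else is named they are given in electronic energy, in the gas phase, at B3LYP-D3(BJ)/def2-SVP. For the bonds, the bond orders are of Wiberg's kind, in the IAO basis and the charges are IAO charges. The atoms to watch on the climb are H7, O9 and O4. 22% into the stretch of the path in which the bonds change, the electronic energy at B3LYP-D3(BJ)/def2-SVP in the gas phase stands at 27.4 kcal/mol above the minimum at the reactant end of the path; H7-O9 is 1.67 Å long (bond order 0.08), H7-C7 is 1.10 Å long (0.81), C5-O4 is 1.71 Å long (0.79).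

Where does the transition state lie? The transition state lies at 54% of the stretch of the path in which the bonds change. The blind forecast that the transition state would be central holds: judged by how far the bond changes have come at the transition state, 54% on average (under 40% early, over 60% late), the transition state is central; the per cent of the stretch says where it lies on the way, which is another measure.

How high is that saddle point? The climb comes out as a 50.7 kcal/mol barrier in electronic energy above the minimum at the reactant end of the path at ωB97M-V/def2-TZVP//B3LYP-D3(BJ)/def2-SVP in the gas phase. Beside it stands a 46.7 kcal/mol barrier in electronic energy above the minimum at the reactant end of the path at B3LYP-D3(BJ)/def2-SVP in the gas phase. The blind forecast of 43.0 kcal/mol for the barrier in electronic energy above the minimum at the reactant end of the path at B3LYP-D3(BJ)/def2-SVP in the gas phase lies 3.7 kcal/mol under the calculated value.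

Do the bonds change together or one after the other? H7-C7 and C5-O4 are about equally far along at the transition state. As for the sequence along the path, the blind forecast that H7-C7 would change before C5-O4 along the path stays open: the calculation does not settle it.

How many stages does the path pass through? The forecast that the path would run in one stage holds: the path has a single stage.

The same three bonds, H7-O9, H7-C7 and C5-O4, come up again on the far side of the saddle point. 96% into the stretch of the path in which the bonds change, the electronic energy at B3LYP-D3(BJ)/def2-SVP in the gas phase stands at 27.7 kcal/mol above the minimum at the reactant end of the path; H7-O9 is 0.98 Å long (bond order 0.76), H7-C7 is 1.85 Å long (0.06), C5-O4 is 2.19 Å long (0.09).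

Even so, at 96% of that stretch the path is not yet at its end: the energy there lies 18.9 kcal/mol above the minimum at the product end of the path. The calculation gives a reaction energy in electronic energy between the minima at the two ends of the path at B3LYP-D3(BJ)/def2-SVP in the gas phase that comes to 8.8 kcal/mol.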